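How do I read this step from its structures, and how far does its barrier depend on the kind of calculation?

Let us start with the drawing: `CC(C)(C)C[S:9][O:5][CH2:2][C:8]#[CH:3]>>CC(C)(C)C[S@:9]([CH:3]=[C:8]=[CH2:2])=[O:5]`. On the left, the sulfur S9 has two neighbours, each held by a single bond. One is the oxygen O5. The other is a neopentyl group, a methylene carbon bearing a tert-butyl group. O5 has its second bond to C2, a methylene carbon with two hydrogens. C2 is joined to C8, the inner carbon of a carbon-carbon triple bond, and C8 has no hydrogen. C3, at the open end of that triple bond, bears one hydrogen.

As drawn, from left to right, this step is a [2,3]-sigmatropic rearrangement of a propargylic sulfenate to an allenyl sulfoxide.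

Now compare the two sides of the arrow, bond by bond. S9 and C3 are unconnected on the left and connected on the right: C3-S9 forms. O5 and C2 are connected on the left and unconnected on the right: C2-O5 breaks. Three further bonds remain in place and change their order. C8-C2 rises to a double bond, O5-S9 rises to a double bond, and C3-C8 drops from a triple to a double bond. At the saddle point the reacting atoms S9, O5, C2, C8 and C3 form a ring of five atoms.

What is new in the product, `[CH2:2]=[C:8]=[CH:3][S@:9](=[O:5])CC(C)(C)C`, is a sulfur bearing a double bond to O5, the neopentyl group and C3, with a defined configuration drawn at S9. Also new is a chain of three carbons joined by two adjacent double bonds, with a methylene end at C2. The neopentyl group stays on S9 on both sides of the arrow.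

The geometries come from B3LYP-D3(BJ)/def2-SVP; the barriers, electronic energies in the gas phase, count from the reactant at its lowest located minimum.

-1.2 kcal/mol: by so much this step's barrier moves from B3LYP/def2-SVP, 23.7 kcal/mol, to B3LYP-D3(BJ)/def2-SVP, 22.5 kcal/mol.

Eight of ten of the 65 steps of its class computed alike show a move between -4.0 kcal/mol and -0.8 kcal/mol, with a median of -2.3 kcal/mol: this step lies inside that span.

A next step of this class computed alike: its barrier at B3LYP/def2-SVP plus the class's median, give or take 1.7 kcal/mol, is what to expect at B3LYP-D3(BJ)/def2-SVP: it held in eight of ten or more of these steps.

For this step too the sum came within the allowance: 21.4 kcal/mol, 1.1 kcal/mol from its barrier at B3LYP-D3(BJ)/def2-SVP; without the median added the miss is 1.2 kcal/mol; this step is itself among the 65 steps counted.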